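In `C[N:1]=[N+:9]=[N-:8].CS(=O)(=O)[C:2]#[N:3]>>CS(=O)(=O)[c:2]1[n:1](C)[n:9][n:8][n:3]1`, a methyl group sits on N1, at one end of the azide chain, with N9 in the middle and N8 at the other end. On the nitrile, a methylsulfonyl group sits on C2, and N3 carries no substituent. Partner A is `C[N:1]=[N+:9]=[N-:8]`, which bears N1, N8 and N9, and partner B is `CS(=O)(=O)[C:2]#[N:3]`, which bears C2 and N3. The step drawn here, read from left to right, is a 1,3-dipolar cycloaddition of an organic azide to a nitrile. N1-C2 and N8-N3 are the two bonds that form. The product is drawn with a five-membered ring of one carbon and four nitrogen atoms, and the methyl and methylsulfonyl groups stand on neighbouring ring atoms.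

What the drawing leaves open can be put as questions. How long are the new bonds at the saddle point, and how much of their bonding is present there? Which partner gives up electrons on the way? What does it cost to bend each partner into shape?

The optimised saddle-point structure has 1.85 Å for N1-C2 and 2.35 Å for N8-N3 at the transition state. The finished ring has N1-C2 measuring 1.35 Å at the product end of the path and N8-N3 measuring 1.35 Å. Bond orders are Wiberg bond orders in the IAO basis and charges are IAO charges, at B3LYP-D3(BJ)/def2-SVP. In terms of bonding, the saddle point carries a bond order of 0.44 for N1-C2 at the transition state and a bond order of 0.24 for N8-N3. N1-C2 has covered 34% of the way to its product bond order, and N8-N3 has covered 18% of the way to its product bond order. Within the partners themselves, the calculation has a bond order of 2.49 for C2-N3 and a bond order of 2.22 for N9-N8. The two forming bonds have made 26% of their change in bond order on average. The path has a single stage, and the saddle point is early.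

The charges on the four reacting atoms speak to the electron question. At one end, partner A has -0.29 e on N1 at the reactant end of the path and -0.15 e on N1 at the transition state. At its other end, it has -0.18 e on N8 at the reactant end of the path and -0.07 e on N8 at the transition state. The nitrogen end of partner B has -0.16 e on N3 at the reactant end of the path and -0.29 e on N3 at the transition state. Its carbon end has -0.15 e on C2 at the reactant end of the path and -0.13 e on C2 at the transition state.

How high is the climb to this structure? Unless something else is named, an energy here is an electronic energy at ωB97M-V/def2-TZVP on geometries from B3LYP-D3(BJ)/def2-SVP in the gas phase, and a barrier is counted from the separated molecules. For this step the calculation gives a 14.1 kcal/mol barrier in electronic energy above the separated molecules at ωB97M-V/def2-TZVP//B3LYP-D3(BJ)/def2-SVP in the gas phase. The question of cost can now be taken up partner by partner. The electronic distortion energy of partner B at B3LYP-D3(BJ)/def2-SVP in the gas phase, 8.1 kcal/mol, is smaller than that of partner A, 16.8 kcal/mol. The 16.8 kcal/mol of electronic energy to distort partner A, the 8.1 kcal/mol of electronic energy to distort partner B and the electronic interaction energy of -18.7 kcal/mol between them add up to the barrier of 6.2 kcal/mol in electronic energy above the separated molecules at B3LYP-D3(BJ)/def2-SVP in the gas phase. Where does the step end? The new ring stands at a reaction energy in electronic energy between the separate, relaxed molecules of the two sides at ωB97M-V/def2-TZVP//B3LYP-D3(BJ)/def2-SVP in the gas phase that comes to -43.4 kcal/mol.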